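This case is best approached from the drawn structures, where the reaction reads `CC(=O)[CH:3]=[N+:2]=[N-:4].C/[CH:1]=[CH:7]/C1CCC1>>CC(=O)[C@H:3]1[N:2]=[N:4][C@H:7](C2CCC2)[C@H:1]1C`. On the diazo side, C3 carries one hydrogen and an acetyl group, and it is bonded to N2, the central nitrogen of the chain, which is bonded in turn to the terminal nitrogen N4. On the alkene side, the double bond joins C1, which carries a methyl group and one hydrogen, to C7, which carries a cyclobutyl ring and one hydrogen. The step drawn here, read from left to right, is a 1,3-dipolar cycloaddition of a diazo compound to an alkene.

Comparing the two sides of the drawing, two bonds form, C3-C1 and N4-C7. C3-N2 drops to a single bond, and C1-C7 drops to a single bond. The drawn product is a five-membered ring built from C3, N2, N4, C7 and C1, with the acetyl group on C3, the methyl group on C1 and the cyclobutyl ring on C7. The drawing alone leaves three matters open: the place of the transition state on the path, its height, and the order in which the two new bonds change.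

In what follows, unless the sentence names something else, read every energy as electronic energy at B3LYP-D3(BJ)/def2-SVP in the gas phase and every barrier as measured from the complex of the two partners. Further, charges are IAO charges and bond orders are Wiberg bond orders in the IAO basis. The atom pairs to follow along the path are C3 with C1 and N4 with C7. 2% into the stretch of the path in which the bonds change, the electronic energy at B3LYP-D3(BJ)/def2-SVP in the gas phase stands at 12.6 kcal/mol above the complex of the two partners; C3-C1 is 2.68 Å long (bond order 0.05), N4-C7 is 2.55 Å long (0.05).

Where, then, does the transition state lie? The transition state lies at 41% of the stretch of the path in which the bonds change. How high does it stand? The calculation finds a 23.4 kcal/mol barrier above the complex of the two partners, in electronic energy at B3LYP-D3(BJ)/def2-SVP in the gas phase. Beside it stands a 25.7 kcal/mol barrier above the complex of the two partners, in electronic energy at ωB97M-V/def2-TZVP//B3LYP-D3(BJ)/def2-SVP in the gas phase.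

How far have the two forming bonds come at the transition state? Early or late is judged here by the bond orders: on average the two forming bonds have come 36% of their way at the transition state (early under 40%, late over 60%), which makes it early; the place on the way, in per cent of the stretch, is a second measure. Do C3-C1 and N4-C7 differ in progress there? C3-C1 and N4-C7 are about equally far along at the transition state. And along the path as a whole, do C3-C1 and N4-C7 change together or one after the other? Along the path C3-C1 and N4-C7 change together. Along the path the bonds change in one stage. Bond by bond, C3-C1 is half changed at 51% of the stretch of the path in which the bonds change, and N4-C7 is half changed at 52% of that stretch.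

Attention now returns to C3-C1 and N4-C7. 97% into the stretch of the path in which the bonds change, the electronic energy at B3LYP-D3(BJ)/def2-SVP in the gas phase stands at 9.2 kcal/mol below the complex of the two partners; C3-C1 is 1.64 Å long (bond order 0.92), N4-C7 is 1.63 Å long (0.89). At 97% of that stretch the path is not yet at its end: the energy there lies 8.5 kcal/mol above the minimum at the product end of the path. The calculation gives a -17.7 kcal/mol reaction energy between the minima at the two ends of the path, in electronic energy at B3LYP-D3(BJ)/def2-SVP in the gas phase. B3LYP-D3(BJ)/def2-SVP puts this step's reaction energy too high: on the same geometries ωB97M-V/def2-TZVP gives -26.4 kcal/mol.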